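`[O:7]=[CH2:4].C=[N:6][N:2](C)N`

N2 carries a methyl group and an amino group, and its third bond goes to N6, which is doubly bonded to a methylene end. Its partner is formaldehyde, where C4 holds two hydrogens and a double bond to O7. The reaction as drawn is `[O:7]=[CH2:4].C=[N:6][N:2](C)N>>C=[N:6][O:7][CH2:4][N:2](C)N`. C4-N2 forms, O7-N6 forms, N2-N6 breaks and C4-O7 drops to a single bond, and at the transition state the reacting atoms form a ring of four atoms.

From these structures the forecaster reasoned that the lone pair on N2 would be the most nucleophilic site and that C4 would be a strongly electrophilic carbon. It reasoned that N2 would reach for C4 and that O7 would take up negative charge. Only then should N2-N6 give way, and N6 should be left electron-poor for O7 to capture. The forecaster expected N2-N6 to change before O7-N6, and it expected two distinct stages on the path. The forecaster argued that the step would give up a carbon-oxygen double bond and a nitrogen-nitrogen bond for two ordinary single bonds, and it concluded that the climb would be costly. It judged that the transition state would be late, with N2-N6 largely broken.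

Now to the path itself. Energies are given in electronic energy at B3LYP-D3(BJ)/def2-SVP in the gas phase, unless something else is named, and a barrier is counted from the complex of the two partners. By bond order is meant the Wiberg bond order in the IAO basis.

The atoms to watch are C4, N2, O7 and N6: at 24% of the stretch of the path in which the bonds change the electronic energy at B3LYP-D3(BJ)/def2-SVP in the gas phase is 24.7 kcal/mol above the complex of the two partners, with C4-N2 at 1.81 Å (bond order 0.44), O7-N6 at 2.56 Å (0.00), N2-N6 at 1.56 Å (0.90). Where does the transition state lie? The transition state comes at 64% of the stretch of the path in which the bonds change. Now for O7-N6 and N2-N6: at 64% of the stretch of the path in which the bonds change the electronic energy at B3LYP-D3(BJ)/def2-SVP in the gas phase is 59.0 kcal/mol above the complex of the two partners, with C4-N2 at 1.49 Å (bond order 0.88), O7-N6 at 2.13 Å (0.36), N2-N6 at 2.12 Å (0.39).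

And the character of the transition state? The blind forecast that the transition state would be late holds: judged by how far the bond changes have come at the transition state, 61% on average (under 40% early, over 60% late), the transition state is late; the per cent of the stretch says where it lies on the way, which is another measure. At the transition state, O7-N6 is less advanced than N2-N6.

How high is the barrier? The calculation gives a barrier in electronic energy above the complex of the two partners at ωB97M-V/def2-TZVP//B3LYP-D3(BJ)/def2-SVP in the gas phase that comes to 65.5 kcal/mol. Beside it stands a barrier in electronic energy above the complex of the two partners at B3LYP-D3(BJ)/def2-SVP in the gas phase that comes to 59.0 kcal/mol. The blind forecast of 42.0 kcal/mol for the barrier in electronic energy above the complex of the two partners at B3LYP-D3(BJ)/def2-SVP in the gas phase was 17.0 kcal/mol too low.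

Do the bonds change together or one after the other? The blind forecast that N2-N6 would change before O7-N6 along the path holds: along the path N2-N6 changes before O7-N6. For the new carbon-nitrogen bond, along the path C4-N2 changes before O7-N6. Over the path as a whole, the blind forecast that the path would run in two stages does not hold: the path has a single stage.

The point at 64% of the stretch of the path in which the bonds change is not the path's end: its energy stands 53.2 kcal/mol above the minimum at the product end of the path. The step carries a reaction energy in electronic energy between the minima at the two ends of the path at B3LYP-D3(BJ)/def2-SVP in the gas phase that comes to 5.8 kcal/mol.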